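Reading `c1ccc([C:5]#[N+:7][S-:3])cc1.CO/[CH:1]=[CH:6]\C>>CO[C@H:1]1[S:3][N:7]=[C:5](c2ccccc2)[C@H:6]1C` from left to right, the bonds to be made are C5-C6 and S3-C1. No bond is drawn as breaking outright. C6-C1 drops to a single bond, and C5-N7 is drawn triple on the left and double on the right. C1 carries the methoxy group, C6 carries the methyl group, and C5 carries the phenyl ring. S3 and N7 stay bonded to each other, and the product closes a ring of five atoms: C1, S3, N7, C5 and C6.

As drawn, from left to right, this step is a 1,3-dipolar cycloaddition of a nitrile sulfide to an alkene.

The saddle point and the minima on both sides were optimised at B3LYP-D3(BJ)/def2-SVP, and each further level in this discussion is a single point on those structures. How high is the barrier at the level of the geometry? How far does that number differ at each further level, and what reaction energy comes with it?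

The setting, unless another is named: electronic energy, B3LYP-D3(BJ)/def2-SVP, the gas phase, with a barrier measured from the separated molecules. For this step the calculation gives a barrier of 3.5 kcal/mol above the separated molecules, in electronic energy at B3LYP-D3(BJ)/def2-SVP in the gas phase. The step comes with a reaction energy of -40.9 kcal/mol between the separate, relaxed molecules of the two sides, in electronic energy at B3LYP-D3(BJ)/def2-SVP in the gas phase.

Another basis set is the first change, and it yields a barrier of 3.2 kcal/mol above the separated molecules, in electronic energy at B3LYP-D3(BJ)/6-31G(d)//B3LYP-D3(BJ)/def2-SVP in the gas phase. Beside that barrier stands a reaction energy of -42.2 kcal/mol between the separate, relaxed molecules of the two sides, in electronic energy at B3LYP-D3(BJ)/6-31G(d)//B3LYP-D3(BJ)/def2-SVP in the gas phase. From B3LYP-D3(BJ)/def2-SVP to B3LYP-D3(BJ)/6-31G(d)//B3LYP-D3(BJ)/def2-SVP the barrier, counted from the separated molecules, moves by 0.3 kcal/mol: the two values count as about the same; both barriers are in electronic energy in the gas phase.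

A different functional on that same basis set yields a barrier of 7.7 kcal/mol above the separated molecules, in electronic energy at M06-2X/6-31G(d)//B3LYP-D3(BJ)/def2-SVP in the gas phase. The step then comes with a reaction energy of -47.3 kcal/mol between the separate, relaxed molecules of the two sides, in electronic energy at M06-2X/6-31G(d)//B3LYP-D3(BJ)/def2-SVP in the gas phase. From B3LYP-D3(BJ)/def2-SVP to M06-2X/6-31G(d)//B3LYP-D3(BJ)/def2-SVP the barrier, counted from the separated molecules, rises by 4.2 kcal/mol; both barriers are in electronic energy in the gas phase.

Keeping that functional and taking another basis set, the calculation arrives at a barrier of 10.6 kcal/mol above the separated molecules, in electronic energy at M06-2X/def2-TZVP//B3LYP-D3(BJ)/def2-SVP in the gas phase. The energy of the whole step here is a reaction energy of -43.3 kcal/mol between the separate, relaxed molecules of the two sides, in electronic energy at M06-2X/def2-TZVP//B3LYP-D3(BJ)/def2-SVP in the gas phase. From B3LYP-D3(BJ)/def2-SVP to M06-2X/def2-TZVP//B3LYP-D3(BJ)/def2-SVP the barrier, counted from the separated molecules, rises by 7.1 kcal/mol; both barriers are in electronic energy in the gas phase.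

Two levels remain, each with a functional of its own. The first of them gives a barrier of 5.8 kcal/mol above the separated molecules, in electronic energy at PBE0-D3(BJ)/def2-TZVP//B3LYP-D3(BJ)/def2-SVP in the gas phase. Its value for the whole step is a reaction energy of -48.0 kcal/mol between the separate, relaxed molecules of the two sides, in electronic energy at PBE0-D3(BJ)/def2-TZVP//B3LYP-D3(BJ)/def2-SVP in the gas phase. From B3LYP-D3(BJ)/def2-SVP to PBE0-D3(BJ)/def2-TZVP//B3LYP-D3(BJ)/def2-SVP the barrier, counted from the separated molecules, rises by 2.3 kcal/mol; both barriers are in electronic energy in the gas phase.

The second returns to the basis set of the geometry's own level and gives a barrier of 7.2 kcal/mol above the separated molecules, in electronic energy at ωB97X-D/def2-SVP//B3LYP-D3(BJ)/def2-SVP in the gas phase. Beside it stands a reaction energy of -48.0 kcal/mol between the separate, relaxed molecules of the two sides, in electronic energy at ωB97X-D/def2-SVP//B3LYP-D3(BJ)/def2-SVP in the gas phase. From B3LYP-D3(BJ)/def2-SVP to ωB97X-D/def2-SVP//B3LYP-D3(BJ)/def2-SVP the barrier, counted from the separated molecules, rises by 3.7 kcal/mol; both barriers are in electronic energy in the gas phase.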